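How much does the barrier of this step differ from one level of theory to the next?

Start with the drawing: `Brc1ccc[n:6]c1.Clc1ccc([C:8](=[O:5])[O:3][OH:4])cc1>>Brc1ccc[n+:6]([O-:4])c1.Clc1ccc([C:8]([OH:5])=[O:3])cc1`. On the left, the ring nitrogen N6 carries no substituent and has a ring carbon on each side. One of those two carbons is joined to the carbon that bears the bromine. In the second molecule, C8 carries O5 through a double bond and O3 through a single bond, and it also stands on a benzene ring whose chlorine lies opposite C8. O3 is joined to O4, and O4 bears H4. On the right, O4 is bonded to N6, with a positive formal charge on N6 and a negative one on O4, and the former H4 is bonded to O5. Reading the two sides against each other, N6-O4 forms and H4-O5 forms, while O4-H4 breaks and O4-O3 breaks. O3-C8 rises to a double bond, and C8-O5 drops to a single bond.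

As drawn, from left to right, this step is an oxidation of a pyridine at nitrogen to its N-oxide by a peracid.

The calculation located the saddle point of this step, and the minima on both sides, at B3LYP-D3(BJ)/def2-SVP. Every other level we meet here is a single point on those structures. That leaves three questions. How high is the barrier at each level? What is the reaction energy at each level? How large is the shift in the barrier against the level of the optimisation?

Now we need energies, so here is the convention. What follows is electronic energy at B3LYP-D3(BJ)/def2-SVP in the gas phase wherever nothing else is named, with each barrier counted from the separated molecules.

The level of the optimisation yields a 12.1 kcal/mol barrier in electronic energy above the separated molecules at B3LYP-D3(BJ)/def2-SVP in the gas phase. For the whole step, the calculation arrives at a reaction energy in electronic energy between the separate, relaxed molecules of the two sides at B3LYP-D3(BJ)/def2-SVP in the gas phase that comes to -25.5 kcal/mol.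

The first single point, which shares its basis set with the level of the optimisation, brings a 20.0 kcal/mol barrier in electronic energy above the separated molecules at ωB97X-D/def2-SVP//B3LYP-D3(BJ)/def2-SVP in the gas phase. The whole step comes out with a reaction energy in electronic energy between the separate, relaxed molecules of the two sides at ωB97X-D/def2-SVP//B3LYP-D3(BJ)/def2-SVP in the gas phase that comes to -25.7 kcal/mol. As for the shift, going from B3LYP-D3(BJ)/def2-SVP to ωB97X-D/def2-SVP//B3LYP-D3(BJ)/def2-SVP, in electronic energy in the gas phase, raises the barrier, counted from the separated molecules, by 7.9 kcal/mol.

The next single point, where the functional and the basis set both carry other names, brings a 17.4 kcal/mol barrier in electronic energy above the separated molecules at PBE0-D3(BJ)/def2-TZVP//B3LYP-D3(BJ)/def2-SVP in the gas phase. For the whole step we get a reaction energy in electronic energy between the separate, relaxed molecules of the two sides at PBE0-D3(BJ)/def2-TZVP//B3LYP-D3(BJ)/def2-SVP in the gas phase that comes to -25.9 kcal/mol. Here the shift is this: going from B3LYP-D3(BJ)/def2-SVP to PBE0-D3(BJ)/def2-TZVP//B3LYP-D3(BJ)/def2-SVP, in electronic energy in the gas phase, raises the barrier, counted from the separated molecules, by 5.3 kcal/mol.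

The remaining single point, again with other names on both counts, brings a 24.7 kcal/mol barrier in electronic energy above the separated molecules at M06-2X/6-31G(d)//B3LYP-D3(BJ)/def2-SVP in the gas phase. The whole step stands at a reaction energy in electronic energy between the separate, relaxed molecules of the two sides at M06-2X/6-31G(d)//B3LYP-D3(BJ)/def2-SVP in the gas phase that comes to -21.1 kcal/mol. And the shift for this last level: going from B3LYP-D3(BJ)/def2-SVP to M06-2X/6-31G(d)//B3LYP-D3(BJ)/def2-SVP, in electronic energy in the gas phase, raises the barrier, counted from the separated molecules, by 12.6 kcal/mol.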